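What happens to `N#C[C:7]1=[C:6](c2ccc(Br)cc2)[O:9][C:4](=[O:5])[C:2]1=[O:8]>>N#C[C:7]([C:6](c1ccc(Br)cc1)=[O:9])=[C:2]=[O:8].[C-:4]#[O+:5]` when the 4-bromophenyl group on C6 is swapped for a 4-nitrophenyl group?

One group is changed, and nothing else: the aryl ring on C6 carries bromine at its para position in the 4-bromophenyl member and a nitro group at that position in the 4-nitrophenyl member, `N#C[C:7]1=[C:6](c2ccc([N+](=O)[O-])cc2)[O:9][C:4](=[O:5])[C:2]1=[O:8]`. Let us read the drawing before any number comes in. The reactant is a five-membered ring. Going round it, C7 carries the cyano group and is double-bonded to C6, C6 is bonded to the ring oxygen O9, O9 to the carbonyl carbon C4, C4 to the second carbonyl carbon C2, and C2 back to C7. Two bonds break, O9-C4 and C4-C2. C4 leaves with O5 as carbon monoxide, and the ring is left open as `N#C[C:7](=[C:2]=[O:8])[C:6](=[O:9])c1ccc(Br)cc1`. In that chain O9-C6 and C2-C7 rise to double bonds and C7-C6 drops to a single bond, while in the carbon monoxide C4-O5 rises to a triple bond.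

Where does the change sit? The group stands on C6, and C6 is bonded to O9, an atom that loses a bond. The swap itself sits out on the aryl ring, at its para position. That leaves two open questions. Does a swap out there reach the barrier at all? And what does the transition state look like in each member?

Take the barrier. Unless something else is named, an energy here is an electronic energy at ωB97M-V/def2-TZVP on geometries from B3LYP-D3(BJ)/def2-SVP in the gas phase, and a barrier is counted from the reactant at its lowest located minimum. With that settled, going from the 4-bromophenyl member to the 4-nitrophenyl member lowers the barrier in electronic energy above the reactant at its lowest located minimum at ωB97M-V/def2-TZVP//B3LYP-D3(BJ)/def2-SVP in the gas phase by 1.3 kcal/mol, from 29.1 kcal/mol to 27.8 kcal/mol.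

Now look at each transition state. Charges are IAO charges and bond orders are Wiberg bond orders in the IAO basis, at B3LYP-D3(BJ)/def2-SVP. O9 is the neighbour of C6, and the bond to ask about next is O9-C4; then comes C4-C2. How far has each come? At the transition state of the 4-nitrophenyl member, O9-C4 is further along than C4-C2. Setting the members side by side, the two members are about the same in the mean share of their change in bond order that the two breaking bonds have made, the charge on O9, the charge on C4, the charge on C2 and the synchronicity, all at the transition state. Along the path, the transition state is late in both members.

How high does the step end, with the open chain and carbon monoxide apart? The reaction energy in electronic energy between the separate, relaxed molecules of the two sides at ωB97M-V/def2-TZVP//B3LYP-D3(BJ)/def2-SVP in the gas phase for the 4-bromophenyl member, 17.0 kcal/mol, is higher than that for the 4-nitrophenyl member, 15.7 kcal/mol.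

How far does the effect on the barrier hang on the method? The barrier in electronic energy above the reactant at its lowest located minimum at B3LYP-D3(BJ)/def2-SVP in the gas phase for the 4-bromophenyl member, 32.6 kcal/mol, is higher than that for the 4-nitrophenyl member, 31.1 kcal/mol.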